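What changes between the two sides of this step, bond by bond?

Start from the drawing, `O=[C:8]=[CH:9]Cl.CCO[CH:7]=[CH2:6]>>CCO[C@@H:7]1[C@@H:9](Cl)[C:8](=O)[CH2:6]1`, and look at what sits on the reacting atoms: C9 carries a chlorine and a hydrogen, C7 carries an ethoxy group and a hydrogen, and C6 is a methylene end. As drawn, from left to right, this step is a [2+2] cycloaddition of a ketene with an alkene to a cyclobutanone. On the left, the ketene is chloroketene, with C8 double-bonded to its oxygen and to C9. The alkene is ethyl vinyl ether, whose double bond is C6-C7. On the right stands one molecule, a ketone whose ring holds four carbons. The new bond C9-C7 joins the chlorine-bearing carbon to the ethoxy-bearing carbon, and the new bond C8-C6 joins the carbonyl carbon to the methylene end. C9-C8 drops to a single bond, and C6-C7 drops to a single bond. C7 and C9 are drawn as stereocentres in the product.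

Both levels are run on one set of geometries, from B3LYP-D3(BJ)/def2-SVP; the energies are electronic, in the gas phase; by reaction energy is meant the difference between the separate, relaxed molecules of the two sides. This step's reaction energy reads -27.1 kcal/mol at B3LYP/def2-SVP and -32.3 kcal/mol at B3LYP-D3(BJ)/def2-SVP; the shift is -5.2 kcal/mol. For this class (85 counted steps), the shift has a median of -6.2 kcal/mol, eight of ten from -7.5 kcal/mol to -5.0 kcal/mol; this step, one of those counted, lies inside that span. For a further step of this class, take 6.2 kcal/mol off the value at B3LYP/def2-SVP, and the result estimates its reaction energy at B3LYP-D3(BJ)/def2-SVP, allowing 1.3 kcal/mol, that span's farthest reach from its median; the margin tells how well the one level can stand in for the other in this class, not how accurate either is. For this step the rule yields -27.1 kcal/mol less 6.2 kcal/mol, that is -33.3 kcal/mol; at B3LYP-D3(BJ)/def2-SVP the calculation gives -32.3 kcal/mol, a gap of 1.0 kcal/mol, inside the margin.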